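What does the step `CS(=O)(=O)[C:5]([CH:7]=[CH2:3])=[CH2:1].FC(F)[CH:9]=[O:4]>>CS(=O)(=O)[C:5]1=[CH:7][CH2:3][C@H:9](C(F)F)[O:4][CH2:1]1` cost, and what does its transition state look like? The forecaster thought that the methylsulfonyl group on C5 would draw density out of the diene and that the difluoromethyl group would make C9 strongly electrophilic. The step drawn here, read from left to right, is a hetero-Diels-Alder reaction of a diene with a heterodienophile. Partner A is `[CH2:3]=[CH:7][C:5](=[CH2:1])S(C)(=O)=O`, which bears C1, C3, C5 and C7, and partner B is `[O:4]=[CH:9]C(F)F`, which bears O4 and C9. As drawn, C3-C9 and C1-O4 form, C7-C5 rises to a double bond, and C3-C7, C5-C1 and C9-O4 each drop to a single bond; the product is a six-membered ring of C1, C3, C5, C7, C9 and O4.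

The forecaster concluded that both partners would be electron poor. The forecaster reasoned that C3 would attack C9 as the diene end farther from the sulfonyl group. It thought that O4 would be poorly equipped to attack C1 and that C1 would itself be depleted by the nearby sulfonyl group. The forecaster expected C3-C9 to be short at the transition state and C1-O4 to be still long. It concluded that one bond well formed and the other only beginning would make the transition state central. The forecaster reasoned that two electron-poor partners without a catalyst would pair badly, and it argued that the lost translational and rotational freedom would add to the cost in free energy.

In the calculation the path runs in one stage, with a single imaginary frequency of 475i cm-1. The optimised structure has a C3-C9 distance of 2.11 Å at the transition state. The forecast of 2.00 Å for C3-C9 came out 0.11 Å too short, which counts as a hit. The carbon-oxygen contact shows a C1-O4 distance of 2.03 Å. The forecast of 2.45 Å for C1-O4 came out 0.42 Å too long. At the other end of the path stand a C3-C9 distance of 1.54 Å at the product end of the path and a C1-O4 distance of 1.42 Å.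

How far have the bonds travelled at the saddle point? Bond orders are Wiberg bond orders in the IAO basis and charges are IAO charges, at B3LYP-D3(BJ)/def2-SVP. The two new bonds carry a bond order of 0.42 for C3-C9 at the transition state and a bond order of 0.35 for C1-O4. The carbon framework of the diene shows a bond order of 1.37 for C7-C5, a bond order of 1.46 for C3-C7 and a bond order of 1.46 for C5-C1. The carbonyl unit has a bond order of 1.47 for C9-O4. C3-C9 stands at 42% of its change in bond order, and C1-O4 stands at 36% of its change in bond order. The two forming bonds have made 39% of their change in bond order on average. The blind forecast that the transition state would be central does not hold: the saddle point is early.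

Which way does charge travel between the partners? Partner A has given up 0.21 e of charge at the transition state, and partner B has taken up 0.21 e of charge at the transition state. On the aldehyde carbon the calculation sets a charge of 0.24 e on C9 at the reactant end of the path beside a charge of 0.12 e on C9 at the transition state. The oxygen has a charge of -0.34 e on O4 at the reactant end of the path and a charge of -0.43 e on O4 at the transition state. For the frontier orbitals, the gap from the HOMO of partner B to the LUMO of partner A at B3LYP-D3(BJ)/def2-SVP, 6.0 eV, is larger than the gap from the HOMO of partner A to the LUMO of partner B at B3LYP-D3(BJ)/def2-SVP, 5.5 eV.

Now the energies. For all of them, unless something else is named, barriers are counted from the separated molecules and given in free energy (low modes after Grimme, 1 M), in the gas phase, at ωB97M-V/def2-TZVP//B3LYP-D3(BJ)/def2-SVP. The transition state computed for this step is the exo one. How is the electronic climb made up? The 22.7 kcal/mol of electronic energy to distort partner A, the 13.6 kcal/mol of electronic energy to distort partner B and the electronic interaction energy of -25.9 kcal/mol between them add up to the barrier of 10.4 kcal/mol in electronic energy above the separated molecules at B3LYP-D3(BJ)/def2-SVP in the gas phase. The reaction as drawn comes with a -17.4 kcal/mol reaction energy at ωB97M-V/def2-TZVP//B3LYP-D3(BJ)/def2-SVP in the gas phase, in free energy (low modes after Grimme, 1 M), between the separate, relaxed molecules of the two sides. The answer to the question of cost is a barrier of 31.3 kcal/mol at ωB97M-V/def2-TZVP//B3LYP-D3(BJ)/def2-SVP in the gas phase, in free energy (low modes after Grimme, 1 M), above the separated molecules. The blind forecast of 30.0 kcal/mol for the barrier in free energy (low modes after Grimme, 1 M) above the separated molecules at ωB97M-V/def2-TZVP//B3LYP-D3(BJ)/def2-SVP in the gas phase came out 1.3 kcal/mol too low, which counts as a hit.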